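The question is what barrier the step `[C@H]1(S(=O)(Cc2cn(-c3ccccc3)nn2)=O)[C@@H]([C@@H](O)[C@H:5]([C@H:2](CO)O1)[O:6][C:3](=[O:9])C)O>>C[C:3]([OH:9])=[O:6].[C@H]1([C@H]([C@H](S(Cc2nnn(c2)-c2ccccc2)(=O)=O)O[C:2](=[CH:5]1)CO)O)O` has and what lengths O6-C5 and C2-H2 reach at its transition state.

On seeing the structures the forecaster pictured a single cyclic arrangement in which the carbonyl oxygen O9 would reach over and take H2 from C2. It reasoned that the bond from C5 to O6 would break in that same arrangement and that a double bond would form between C2 and C5. The forecaster thought that C3 and its oxygens would relay the electrons. It assumed that cleavage of the bond to the leaving oxygen would be further along than the hydrogen transfer and that C5 would carry some positive charge. The forecaster argued that a strong bond to oxygen would have to stretch heavily before the proton transfer paid back. It judged the secondary carbon C5 a small help. It reasoned that the neighbouring carbon with its hydroxyl group and C2 with the ring oxygen would withdraw electrons and disfavour cationic character at C5. The forecaster thought the distant sulfonyl group would add a small further pull. The ring oxygen on C2 was thought to make H2 slightly more acidic, and the forecaster expected the enol ether to offer some compensation. The forecaster expected the ring to flatten at some cost. The forecaster judged the barrier from the balance of these effects. It expected the bond between O6 and C5 to be well stretched at the saddle point, and it expected the bond between C2 and H2 to be only moderately stretched, with the proton not fully transferred.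

The drawing shows a loss of acetic acid from an acetate.

The reactant holds a six-membered ring with one oxygen atom in it. The acetate group stands on C5 through O6, and C2 beside it bears H2, the hydroxymethyl group and the ring oxygen. Two bonds break, O6-C5 and C2-H2, and O9-H2 forms. In the products C5-C2 has risen to a double bond, C3-O6 has risen to a double bond and C3-O9 has dropped to a single bond.

Both energies and geometries stem from OrbMol v2, a neural network potential. The potential imitates ωB97M-V in def2-TZVPD. A small network trained on related steps at the potential's target DFT level corrected each electronic energy. Barriers count from the reactant-side minimum, in gas-phase electronic energy.

The calculation yields a 54.3 kcal/mol barrier. The blind forecast of 50.0 kcal/mol for the barrier lies 4.3 kcal/mol under the calculated value. This step carries a 4.8 kcal/mol reaction energy, from one end of the path to the other, where the products remain together as one complex. A single starting conformer stands behind the barrier.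

GFN2-xTB provided the Wiberg bond orders. For the transfer of H2, the computed structure shows an O9-H2 bond order of 0.34 in the transition structure and a C2-H2 bond order of 0.46. Around the acetate carbon stand a C3-O9 bond order of 1.43 and a C3-O6 bond order of 1.44. The ring atoms contribute a C5-C2 bond order of 1.34 and an O6-C5 bond order of 0.26.

The new bond to hydrogen appears with an O9-H2 length of 1.35 Å at the saddle and O9-H2 measuring 0.97 Å at the product end. The bond to the leaving oxygen comes with O6-C5 of length 1.44 Å at the path's start and O6-C5 measuring 2.09 Å in the transition state. The forecast of 2.10 Å for O6-C5 is 0.01 Å longer than the calculated value. The bond that gives up H2 has C2-H2 at 1.09 Å at the reactant end and C2-H2 measuring 1.29 Å at the saddle point. The forecast of 1.30 Å for C2-H2 is 0.01 Å longer than the calculated value. Zero-point energy is left out of the electronic energies, and a hydrogen moves in this step. The drawing leaves out a hydrogen bond from a hydroxyl hydrogen to O6, present at all three points.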